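The reaction as drawn, `CC(C)(C)[C@H:2]1[CH:6]=[CH:9][CH2:3]1>>CC(C)(C)/[CH:2]=[CH:6]/[CH:9]=[CH2:3]`, starts from a four-membered ring with a tert-butyl group on C2. C2 also carries one hydrogen and is the single stereocentre of the reactant. Its two ring neighbours differ: C3 is a methylene carbon with two hydrogens and no substituent, and C6 is an alkene carbon with one hydrogen. C6 is doubly bonded to C9, which also carries one hydrogen and closes the ring through its single bond to C3. So the ring runs C2, C6, C9, C3, and the tert-butyl group stands on the carbon that joins the methylene carbon to the alkene unit. C2-C3 is the one ring bond between two saturated carbons, and it is the bond that breaks. The ring opens to an unbranched chain of these four carbons, in the sequence C2, C6, C9, C3. One bond breaks, none forms, and no hydrogen moves. The reactant has one carbon-carbon double bond as drawn and the product has two, at C2-C6 and C9-C3, with a single bond at C6-C9 between them. C3 becomes the methylene end of the chain, and C2 becomes the alkene carbon bearing the tert-butyl group. The stereocentre at C2 is gone in the product, where the double bond between C2 and C6 is drawn trans, with the tert-butyl group and C9 on opposite sides. The central carbon of the tert-butyl group and its three methyl groups keep all their bonds.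

Each number in a solvent rests on single points at the gas-phase geometries, in electronic energy at B3LYP-D3(BJ)/def2-SVP, and is set against the gas phase; the barrier is counted from the minimum at the reactant end of the path; up to 0.5 kcal/mol counts as about the same. For this ring opening the calculation gives a barrier of 32.9 kcal/mol in the gas phase. With the conductor-like model, acetonitrile lowers the barrier by 0.4 kcal/mol; toluene lowers it by 0.2 kcal/mol: both count as about the same as in the gas phase. With SMD, acetonitrile leaves the barrier unchanged to the tenth of a kcal/mol; toluene raises it by 0.3 kcal/mol: both count as about the same as in the gas phase. The conductor-like model and SMD lie within 0.5 kcal/mol of each other in the barrier, for each solvent. By charge is meant the IAO charge. The labelled atoms are, as drawn, the four ring carbons C2, C6, C9 and C3: at them C2-C3 breaks, C2-C6 and C9-C3 each rise to a double bond, and C6-C9 drops to a single bond. The labelled atoms bear about as much charge, whatever its sign, at the transition state as at the reactant end of the path. In every 100 steps computed alike whose labelled atoms bear about as much charge, signs aside, at the transition state, acetonitrile in the conductor-like model lowers the barrier in 51, raises it in 16 and leaves it about the same in 33: this step belongs to the 33 with about the same barrier; in SMD acetonitrile leaves this step's barrier about the same.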